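For the reaction `C=[CH:4][CH:5]=O.C[CH:7](C)C>>C[C:7](C)(C)[CH:5]=O.C=[CH2:4]`, how high is the barrier, how long are the two breaking bonds at the transition state, and where on the path does that transition state lie?

On seeing the structures, the forecaster reasoned that two closed-shell molecules would be exchanging groups through a four-center arrangement. It reasoned that no radicals or ions would form and that no lone pair would be placed to assist. The forecaster pictured a formyl group and a hydrogen atom crossing the ring in one concerted transfer.

Partner A is `C[CH:7](C)C`, which bears C7 and H7, and partner B is `C=[CH:4][CH:5]=O`, which bears C4 and C5. As drawn, C5 is the aldehyde carbon of partner B and carries the vinyl carbon C4, while C7 is the tertiary carbon of partner A and carries H7. C7-H7 and C5-C4 break; C7-C5 and H7-C4 form. The reacting atoms C4, C5, C7 and H7 make up a ring of four atoms at the transition state.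

The forecaster argued that the orbital phases in such a four-center array could not all be matched. It reasoned that little new bonding would compensate for the bonds being broken. The forecaster expected the carbonyl group on C5 and the tertiary carbon C7 to help only slightly. The cost of breaking C5-C4 and C7-H7 should set the height of the barrier. The forecaster reasoned that one carbon-carbon and one carbon-hydrogen bond would be swapped for one of each. The step should therefore be close to thermoneutral, and the transition state should lie near the middle of the path. The forecaster expected both breaking bonds to be stretched there. From these thoughts the forecaster inferred a figure for the barrier and a length for each of C7-H7 and C5-C4.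

Now the optimised structures. The calculation starts the hydrogen transfer with C7-H7 measuring 1.11 Å at the reactant end of the path and continues to C7-H7 measuring 1.54 Å at the transition state. The forecast of 1.45 Å for C7-H7 came out 0.09 Å too short, which counts as a hit. The other breaking bond has C5-C4 measuring 1.48 Å at the reactant end of the path, then C5-C4 measuring 1.81 Å at the transition state. The forecast of 2.05 Å for C5-C4 came out 0.24 Å too long. Of the forming bonds, the saddle point of the calculation has H7-C4 measuring 1.38 Å and C7-C5 measuring 1.94 Å. These two bonds end up as H7-C4 measuring 1.09 Å at the product end of the path and C7-C5 measuring 1.52 Å.

The next matter is where the transition state stands on the path. The charges are IAO charges and the bond orders are of Wiberg's kind, in the IAO basis, at B3LYP-D3(BJ)/def2-SVP. Among the breaking bonds the saddle point has C7-H7 with a bond order of 0.18 at the transition state and C5-C4 with a bond order of 0.52. Among the forming bonds it has H7-C4 with a bond order of 0.31 and C7-C5 with a bond order of 0.47. Counted as progress, C7-H7 has covered 80% of the way to its product bond order, and C5-C4 has covered 50% of the way to its product bond order. For the forming pair, H7-C4 has covered 33% of the way to its product bond order, and C7-C5 has covered 49% of the way to its product bond order. Comparing the two breaking bonds, C7-H7 is further along than C5-C4 at the transition state. Of the two carbon-carbon bonds, along the path C5-C4 and C7-C5 change together. The path has a single stage, and the four forming and breaking bonds have made 53% of their change in bond order on average at the transition state, with a synchronicity of 0.83 at the transition state. The blind forecast that the transition state would be central holds: the saddle point is central.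

The charges come next. Partner A has given up 0.27 e of charge at the transition state, and partner B has taken up 0.27 e of charge at the transition state. The migrating atom goes from H7 with a charge of 0.10 e at the reactant end of the path to H7 with a charge of 0.27 e at the transition state. The atom receiving it goes from C4 with a charge of -0.19 e at the reactant end of the path to C4 with a charge of -0.24 e at the transition state.

The energy of the step remains. Unless something else is named, an energy here is an electronic energy at ωB97M-V/def2-TZVP on geometries from B3LYP-D3(BJ)/def2-SVP in the gas phase, and a barrier is counted from the separated molecules. For the overall change the calculation has a 1.9 kcal/mol reaction energy in electronic energy between the separate, relaxed molecules of the two sides at ωB97M-V/def2-TZVP//B3LYP-D3(BJ)/def2-SVP in the gas phase. Reaching the saddle-point geometry takes 49.2 kcal/mol of electronic energy to distort partner A into its transition-state shape at B3LYP-D3(BJ)/def2-SVP in the gas phase. Alongside it stands 40.5 kcal/mol of electronic energy to distort partner B into its transition-state shape at B3LYP-D3(BJ)/def2-SVP in the gas phase. Against these two stands an electronic interaction energy of -10.3 kcal/mol between the two distorted partners at the transition state at B3LYP-D3(BJ)/def2-SVP in the gas phase. In the calculation the climb appears as a barrier in electronic energy above the separated molecules at B3LYP-D3(BJ)/def2-SVP in the gas phase that comes to 79.5 kcal/mol. The calculation's second figure is a barrier in electronic energy above the separated molecules at ωB97M-V/def2-TZVP//B3LYP-D3(BJ)/def2-SVP in the gas phase that comes to 82.0 kcal/mol. The blind forecast of 88.0 kcal/mol for the barrier in electronic energy above the separated molecules at ωB97M-V/def2-TZVP//B3LYP-D3(BJ)/def2-SVP in the gas phase came out 6.0 kcal/mol too high.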